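`C/[CH:9]=[C:8](\N)[CH:6]=[C:7](N)N`

I start with the bonds. C7-C9 forms. That is the one new bond, and it joins the two ends of the chain in `C/[CH:9]=[C:8](\N)[CH:6]=[C:7](N)N`. C7-C6 drops to a single bond. C8-C6 rises to a double bond. C8-C9 drops to a single bond. I check this against the product `C[CH:9]1[C:7](N)(N)[CH:6]=[C:8]1N`: C9, C7, C6 and C8 now make a ring of four carbon atoms, C7 keeps both of its amino groups, C8 keeps its one, and C9 keeps its methyl group. One molecule in, one molecule out.

At the saddle point the reacting atoms form a ring of four atoms. How high is the barrier to closing it? And how long does a molecule wait to go over the barrier?

I fix the convention: energies are given in free energy (low modes after Grimme, 1 M) at ωB97M-V/def2-TZVP//B3LYP-D3(BJ)/def2-SVP in the gas phase, unless something else is named, and a barrier is counted from the minimum at the reactant end of the path. For the ring closure the calculation finds a 41.8 kcal/mol barrier in free energy (low modes after Grimme, 1 M) above the minimum at the reactant end of the path at ωB97M-V/def2-TZVP//B3LYP-D3(BJ)/def2-SVP in the gas phase.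

Now I turn energy into time. A rate constant here is what transition state theory gives for that barrier at one temperature, for the gas phase. A half-life is the time after which half of the starting molecules are left at that rate constant. The theory returns an Eyring rate constant of 3.8 x 10^-11 s-1 at 393 K (120 °C), from the free energy (low modes after Grimme, 1 M) barrier carried to that temperature. That rate constant yields a half-life of 575.1 y at 393 K (120 °C), from the free energy (low modes after Grimme, 1 M) barrier carried to that temperature. Such a time is counted in centuries, longer than a working life.

One caution belongs beside these figures.

None of these times is sharper than the barrier behind it, and a barrier at this level may be off by 3 to 5 kcal/mol, which at room temperature is a factor of about 160 to 4,600 in rate.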